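`C[C:6]1=[CH:9][CH2:2][S:5](=O)(=O)[CH2:7][CH:10]=[C:1]1C#N>>C/[C:6]([CH:9]=[CH2:2])=[C:1](\C#N)[CH:10]=[CH2:7].O=[S:5]=O`

`C[C:6]1=[CH:9][CH2:2][S:5](=O)(=O)[CH2:7][CH:10]=[C:1]1c1ccoc1>>C/[C:6]([CH:9]=[CH2:2])=[C:1](\c1ccoc1)[CH:10]=[CH2:7].O=[S:5]=O`

The two reactions shown share their class: either one, taken from left to right as drawn, is a cheletropic loss of sulfur dioxide from a 2,7-dihydrothiepine 1,1-dioxide to a hexa-1,3,5-triene whose middle double bond is cis along the chain.

One group separates the two structures: C1 bears a cyano group in the cyano member and a 3-furyl group in the 3-furyl member. Each left-hand side is one molecule, a seven-membered ring of six carbons and one sulfur, the sulfur carrying two oxygens. Counted round that ring from S5, the atoms are C2, C9, C6, C1, C10 and C7, and C7 is bonded to S5 again. Each right-hand side is two molecules: sulfur dioxide, which holds S5 with its two oxygens, and an open chain of six carbons in the same sequence from C2 to C7. For both reactions the bonds that are gone are C2-S5 and C7-S5; these two bonds break. Within the chain, C2-C9, C6-C1 and C10-C7 are single on the left-hand side and double on the right-hand side, while C9-C6 and C1-C10 are double on the left-hand side and single on the right-hand side. The changed group stands on C1 on both sides of each reaction. C1 is an atom of two bonds that change, C6-C1 and C1-C10. The two bonds that break are not on C1: C10 stands between C1 and C7, and C6 and C9 stand between C1 and C2.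

The four numbers rest on the structures optimised at B3LYP-D3(BJ)/def2-SVP, on which the harmonic frequencies are computed at the same level; one definition serves both members: right-hand side less left-hand side, taken between the separate, relaxed molecules of the two sides; a difference of 1.0 kcal/mol or less is too close to call; above that, the lower reaction energy is the more negative or less positive one; what is compared throughout is the reaction energy at B3LYP-D3(BJ)/def2-SVP in the gas phase; the conditions behind a free energy are an ideal gas at 1 atm for each molecule, and 298.15 K; two product molecules have more free motion than the one reactant had, and only the free energy counts that gain of entropy.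

In electronic energy the cyano member shows a reaction energy of 10.4 kcal/mol, the 3-furyl member one of 16.8 kcal/mol: a difference of 6.4 kcal/mol, and the cyano member lies lower.

The reaction energies in free energy are -7.1 kcal/mol (the cyano member) and -1.0 kcal/mol (the 3-furyl member); the difference comes to 6.1 kcal/mol, and the lower value belongs to the cyano member.

Subtracting the cyano member's reaction energy from the 3-furyl member's gives the energy of a formal exchange: the 3-furyl member's reaction forwards, the cyano member's backwards.

From electronic energy to free energy, -17.5 kcal/mol is the shift of the cyano member's reaction energy and -17.8 kcal/mol that of the 3-furyl member's; the difference was +6.4 kcal/mol and becomes +6.1 kcal/mol: a change of 0.3 kcal/mol.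

For this class the count runs over 128 pairs, which draw on 92 reactions: by size, reaction energies shift by 17.9 kcal/mol in the median and differences change by 0.3 kcal/mol; eight in ten differences change by no more than 0.7 kcal/mol; 82 pairs can be ranked in electronic energy, and in free energy the ranking is unchanged in 75, reversed in none and lost, as too close, in 7; this pair was itself counted.

In the case of one more pair from this class, no correction is applied: the difference in electronic energy is taken over in free energy, and eight times out of ten that misses by 0.7 kcal/mol or less; of the 82 ranked pairs the ranking survives in 75; the 0.3 kcal/mol of a difference compares with 17.9 kcal/mol for a reaction energy on its own: at least double; whether the harmonic treatment is right in itself, these counts do not say.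

The rule, applied to this pair, misses by 0.3 kcal/mol, within the 0.7 kcal/mol allowed; in electronic energy as in free energy, the lower reaction energy belongs to the cyano member.

How often such an estimate holds was counted on some computed cases of the class; for further cases it may hold less often.

The electronic reaction energies are better taken from ωB97M-V/def2-TZVP, which on the same geometries gives +18.4 kcal/mol for the cyano member and +24.3 kcal/mol for the 3-furyl member. In free energy that makes +6.5 kcal/mol for the 3-furyl member, which is uphill, not downhill.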